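`C[C:8](=[CH2:2])[C-:4](c1ccc(Br)cc1)[N+:6](C)=[CH2:5]`

Take nothing on trust, not even the drawing, and begin with what it plainly shows. C4 carries the formal negative charge and bears a bromophenyl group. Its neighbour N6 carries the formal positive charge, bears a methyl group and is double-bonded to C5, a methylene end. On the other side of C4 stands C8, which bears a methyl group and is double-bonded to C2, a second methylene end. The atoms C2, C8, C4, N6 and C5 therefore form an open chain with a methylene group at each terminus.

The reaction as drawn is `C[C:8](=[CH2:2])[C-:4](c1ccc(Br)cc1)[N+:6](C)=[CH2:5]>>C[C:8]1=[C:4](c2ccc(Br)cc2)[N:6](C)[CH2:5][CH2:2]1`.

The step drawn here, read from left to right, is a 1,5-electrocyclisation of a C-vinyl azomethine ylide.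

The product holds a five-membered ring containing one nitrogen. Its formal charges are gone. C4 keeps the bromophenyl group, C8 keeps its methyl group, and N6 keeps its methyl group. C5 and C2 are both methylene groups now, bonded to each other. The drawing marks C5-C2 as the new bond. C4-C8 rises to a double bond. N6-C5 drops to a single bond, and so does C8-C2. A drawing names the two ends of a step and says nothing of what lies between them, and for that the calculation has to speak.

Two conventions come ahead of any number. By bond order is meant the Wiberg bond order in the IAO basis, by charge the IAO charge. What follows is electronic energy at B3LYP-D3(BJ)/def2-SVP in the gas phase, with each barrier counted from the minimum at the reactant end of the path, wherever nothing else is named.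

How far apart do C5 and C2 stand on the climb, and at what energy?

The point at 25% of the stretch of the path in which the bonds change has an electronic energy at B3LYP-D3(BJ)/def2-SVP in the gas phase of 8.3 kcal/mol above the minimum at the reactant end of the path, with 2.52 Å for C5-C2 (bond order 0.34).

Where, then, does the transition state lie?

The transition state is reached at 30% of the stretch of the path in which the bonds change.

How high is that saddle point, and does one level settle the figure?

The calculation finds a barrier that comes to 8.5 kcal/mol above the minimum at the reactant end of the path, in electronic energy at B3LYP-D3(BJ)/def2-SVP in the gas phase. Beside it stands a barrier that comes to 8.5 kcal/mol above the minimum at the reactant end of the path, in electronic energy at ωB97M-V/def2-TZVP//B3LYP-D3(BJ)/def2-SVP in the gas phase.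

A place on the path is one measure. How far has the bond change itself come at the saddle point?

Judged by how far the bond change has come at the transition state, 28% (under 40% early, over 60% late), the transition state is early; the per cent of the stretch says where it lies on the way, which is another measure.

The path has a single stage.

And what of C5-C2 alone: where on the stretch does this bond reach its midpoint?

C5-C2 is half changed at 46% of the stretch of the path in which the bonds change.

What gap remains between C5 and C2 toward the close of the stretch?

The point at 96% of the stretch of the path in which the bonds change has an electronic energy at B3LYP-D3(BJ)/def2-SVP in the gas phase of 30.1 kcal/mol below the minimum at the reactant end of the path, with 1.72 Å for C5-C2 (bond order 0.95).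

From the point at 96% of that stretch the energy has 16.2 kcal/mol yet to fall to the minimum at the product end of the path. The step carries a -46.3 kcal/mol reaction energy between the minima at the two ends of the path, in electronic energy at B3LYP-D3(BJ)/def2-SVP in the gas phase.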